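Here is the problem as it is set. We have the step `C=[C:5](/[C:1](N)=[N:8]/N)[CH2:6]C>>C=[C:5]=[C:1](N)[N:8](N)[CH2:6]C`, in which one molecule rearranges into one molecule. How high is the barrier, and what is the reaction energy? The convention for the answer: barriers are counted from the reactant as the data set optimised it on its own; unless something else is named they are given in electronic energy, in the gas phase, at B3LYP-D3/TZVP. The energies are the RGD1 data set's own, at B3LYP-D3/TZVP; the set assigned the saddle point to this reaction with a trained classifier and reports no path followed from it at a DFT level; bond orders and charges are ours, at B3LYP-D3(BJ)/def2-SVP on the data set's geometries.

We begin with the drawn structures. In the reactant `C=[C:5](/[C:1](N)=[N:8]/N)[CH2:6]C`, C5 carries a terminal methylene group by a double bond, the ethyl group through C6, and C1. C1 bears an amino group and is doubly bonded to N8, which bears an amino group of its own. In the product `C=[C:5]=[C:1](N)[N:8](N)[CH2:6]C`, the ethyl group sits on N8. C6-C5 breaks and C6-N8 forms. C1-N8 drops to a single bond, and C1-C5 rises to a double bond, so C5 now holds two double bonds and the carbon chain is an allene. The reacting atoms C6, C5, C1 and N8 make a ring of four atoms at the saddle point. We are looking at a shift of an ethyl group from one terminus of a three-atom unit to the other.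

What would one say with no computer at hand? The forecaster reasoned that a saturated carbon bridging both termini in a four-membered ring should be an intrinsically difficult arrangement. It reasoned that this carbon could not adopt a geometry that would relieve the orbital mismatch, so that both partial bonds should be long. The forecaster thought the two amino groups would help somewhat. The forecaster judged ethyl a poor migrating group and expected the product with its allene to lie above the reactant. It therefore expected a high barrier of the kind that goes with forbidden alkyl shifts. For the geometry, the forecaster expected the breaking carbon-carbon bond to be stretched past bonding distance. It expected the forming carbon-nitrogen bond to be somewhat shorter, and it reasoned that nitrogen is the smaller atom and that the saddle point should come late.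

Now the height of the climb. For this step the calculation gives a barrier of 92.3 kcal/mol in electronic energy at B3LYP-D3/TZVP in the gas phase (above the reactant as the data set optimised it on its own). On that figure, the blind forecast of 58.0 kcal/mol for the barrier in electronic energy at B3LYP-D3/TZVP in the gas phase (above the reactant as the data set optimised it on its own) came out 34.3 kcal/mol too low.

Next, where does the product stand? The calculation gives a reaction energy of 35.1 kcal/mol in electronic energy at B3LYP-D3/TZVP in the gas phase (between the molecules of the two sides, each as the data set optimised it on its own). For the back reaction it gives a reverse barrier of 57.1 kcal/mol in electronic energy at B3LYP-D3/TZVP in the gas phase (above the product as the data set optimised it on its own).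

Then the geometry at the saddle point. The calculated structure shows 2.11 Å for C6-N8 and 2.36 Å for C6-C5 at the transition state. For the new bond, the forecast of 2.05 Å for C6-N8 came out 0.06 Å too short, which counts as a hit. For the old bond, the forecast of 2.15 Å for C6-C5 came out 0.21 Å too short.

How far has each bond come? A word on definitions: charges are IAO charges and bond orders are Wiberg bond orders in the IAO basis, at B3LYP-D3(BJ)/def2-SVP on the data set's geometries. The calculation finds C6-N8 with a bond order of 0.41 at the transition state and C6-C5 with a bond order of 0.40. Expressed as shares, C6-N8 has made 41% of its change in bond order, and C6-C5 has made 61% of its change in bond order. On the comparison of the two: at the transition state, C6-C5 is further along than C6-N8. For the position of the saddle point, on average the two forming and breaking bonds stand at 51% of their change in bond order at the transition state, and the saddle point is central. The two bonds of the three-atom unit appear as C1-C5 with a bond order of 1.26 at the transition state and C1-N8 with a bond order of 1.41.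

The answer: a barrier of 92.3 kcal/mol in electronic energy at B3LYP-D3/TZVP in the gas phase (above the reactant as the data set optimised it on its own); a reaction energy of 35.1 kcal/mol in electronic energy at B3LYP-D3/TZVP in the gas phase (between the molecules of the two sides, each as the data set optimised it on its own).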